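`C[C:3](=[CH2:6])[N-:4][N+:8]#[C:2]C1OCCO1`

Which bonds have to be made and broken, and between which of C2, C3, C6, N4 and N8? You read that off the drawing: `C[C:3](=[CH2:6])[N-:4][N+:8]#[C:2]C1OCCO1>>C[C:3]1=[N:4][N:8]=[C:2](C2OCCO2)[CH2:6]1`. The step drawn here, read from left to right, is a 1,5-electrocyclisation of an N-vinyl nitrile imine. What do you have on the left? C3 carries a methyl group, stands in a double bond to the methylene end C6, and is joined by a single bond to N4, which bears the negative charge. N4 is bonded to N8, which bears the positive charge and is triply bonded to C2. What sits on C2? A five-membered ring of three carbons and two oxygens, attached through the carbon between the two oxygens. Now, which bond is new? C2-C6 forms and closes a ring, and no bond breaks. C3-C6 drops to a single bond. N4-C3 rises to a double bond. C2-N8 is a triple bond on the left and a double bond on the right. And what do you have on the right? A molecule with no formal charges, whose five-membered ring holds C3, N4, N8, C2 and C6, with C6 as a methylene between C2 and C3.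
Electronic energies in the gas phase are used throughout; reaction energies are differences between the reactant and the product, each at its lowest located minimum; the geometries come from B3LYP-D3(BJ)/def2-SVP and stay the same at both levels. This step's reaction energy reads -39.9 kcal/mol at B3LYP-D3(BJ)/def2-SVP and -51.6 kcal/mol at ωB97M-V/def2-TZVP: the reaction energy shifts by -11.7 kcal/mol. Among the 133 steps counted for this class, shifts run from -12.4 kcal/mol to -10.3 kcal/mol in eight cases of ten, with a median of -11.2 kcal/mol; among those counted, this step lies inside that span. For a further step of this class, the class's rule gives that step's reaction energy at ωB97M-V/def2-TZVP as the one at B3LYP-D3(BJ)/def2-SVP less 11.2 kcal/mol, allowing 1.2 kcal/mol, as far as that span reaches from the median; such a margin covers the move from one level to the other and says nothing of the error left at the second. Worked on this step, -39.9 kcal/mol less 11.2 kcal/mol makes -51.1 kcal/mol, where ωB97M-V/def2-TZVP gives -51.6 kcal/mol, 0.5 kcal/mol away, inside the margin.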